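`CC(=O)c1cccc([C:8]#[N+:6][S-:5])c1.[CH2:2]=[CH2:9]>>CC(=O)c1cccc([C:8]2=[N:6][S:5][CH2:9][CH2:2]2)c1`

`Cc1cccc([C:8]#[N+:6][S-:5])c1.[CH2:2]=[CH2:9]>>Cc1cccc([C:8]2=[N:6][S:5][CH2:9][CH2:2]2)c1`

The two reactions shown share their class: either one, taken from left to right as drawn, is a 1,3-dipolar cycloaddition of a nitrile sulfide to an alkene.

One group is changed: the acetyl member has an acetyl group on its benzene ring, and the methyl member has a methyl group at that same ring position. On the left-hand side of both reactions stand two separate molecules. One is ethene, with its double bond C2-C9. The other is the substituted benzene, whose ring carries the chain of C8, N6 and S5, with a triple bond C8-N6, a formal plus charge on N6 and a formal minus charge on S5. On the right-hand side stands one molecule, in which a five-membered ring of three carbons, one nitrogen and one sulfur is attached to the benzene ring. Two bonds are new there: C8-C2 and S5-C9. C2-C9 drops to a single bond, C8-N6 is now a double bond, and the formal charges on N6 and S5 are gone. On both sides, the changed group stands meta to the ring carbon that bears C8. It sits on no atom whose bonds change and next to none: one ring carbon separates its own ring carbon from the one bearing C8.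

Gas phase and electronic energy are common to the four reaction energies; the four numbers rest on the structures optimised at B3LYP-D3(BJ)/def2-SVP; right-hand side less left-hand side, taken between the separate, relaxed molecules of the two sides: that is either member's reaction energy; reaction energies are ranked with their signs, the more negative being the lower, and not ranked at 1.0 kcal/mol or less apart.

Taken at M06-2X/def2-TZVP, the reaction energy is -49.0 kcal/mol in the acetyl member's case and -47.4 kcal/mol in the methyl member's, so that the acetyl member lies 1.6 kcal/mol lower.

At ωB97M-V/def2-TZVP, -54.3 kcal/mol is computed as the reaction energy of the acetyl member, -52.6 kcal/mol as that of the methyl member; the difference comes to 1.7 kcal/mol, and the lower value belongs to the acetyl member.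

Run the methyl member's reaction forwards and the acetyl member's backwards, on paper: the energy of that exchange is the methyl member's reaction energy less the acetyl member's.

The acetyl member's reaction energy shifts by -5.3 kcal/mol between M06-2X/def2-TZVP and ωB97M-V/def2-TZVP; the methyl member's shifts by -5.2 kcal/mol; that takes the difference from +1.6 kcal/mol to +1.7 kcal/mol: a change of 0.1 kcal/mol.

From 621 reactions of this class 1,131 pairs were formed and counted: 0.4 kcal/mol is the median size of a difference's change, 6.0 kcal/mol that of a reaction energy's shift; in eight pairs out of ten the change is 0.8 kcal/mol or less; ranking is possible at M06-2X/def2-TZVP for 890 pairs: at ωB97M-V/def2-TZVP the ranking comes out the same in 823, opposite in none, too close to call in 67; this pair is part of that count.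

Looking ahead to the next pair of this class, the difference at ωB97M-V/def2-TZVP can be put equal to the one at M06-2X/def2-TZVP, a rule that is off by 0.8 kcal/mol or less eight times out of ten; the ranking is kept in 823 of 890 ranked pairs; single reaction energies are shifted at least twice as much, 6.0 kcal/mol against 0.4 kcal/mol in the median; what is measured is the change of level, not the error of either level.

In this pair the difference changes by 0.1 kcal/mol, within the rule's 0.8 kcal/mol; the acetyl member stays the lower member, at M06-2X/def2-TZVP and at ωB97M-V/def2-TZVP.

How often such an estimate holds was counted on some computed cases of the class; for further cases it may hold less often.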